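Student: Here is the step I am stuck on, `C[Si](C)(C)O[CH2:8][C:3][N:4](C)C>>C[Si](C)(C)O/[CH:8]=[CH:3]/[N:4](C)C`; how do I walk through it from the drawing alone?

Tutor: Start with the bonds that change. H8-C3 has to form and H8-C8 has to break, so H8 crosses from C8 to the neighbouring C3. As drawn, from left to right, this step is a 1,2-shift of hydrogen in a singlet carbene.

Now look at what surrounds those atoms. In the reactant C3 is bonded to just two atoms, C8 and N4, and N4 bears two methyl groups. C8 bears the oxygen of the trimethylsilyloxy group and a second hydrogen besides H8. In the product C8-C3 rises to a double bond, and each of these two carbons carries one hydrogen.

That leaves several open questions. How long are the two bonds to H8 at the saddle point? Has one of them come further than the other? What happens around C3 meanwhile? Which carbon gives up electrons? And how high is the climb?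

Take the lengths, and begin from the two ends. The optimised structures have H8-C8 measuring 1.11 Å at the reactant end of the path and H8-C3 measuring 1.09 Å at the product end of the path. The saddle point between them has 1.30 Å for H8-C3 and 1.38 Å for H8-C8 at the transition state.

Lengths alone leave the progress of each bond open, so we need a second measure. By bond order is meant the Wiberg bond order in the IAO basis, by charge the IAO charge, at B3LYP-D3(BJ)/def2-SVP. The saddle point carries a bond order of 0.49 for H8-C3 at the transition state and a bond order of 0.41 for H8-C8. H8-C3 has made 51% of its change in bond order, and H8-C8 has made 55% of its change in bond order. H8-C8 and H8-C3 are about equally far along at the transition state. On average the two forming and breaking bonds stand at 53% of their change in bond order at the transition state, and the transition state is central. Along the path the bonds change in one stage.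

What about the other two bonds at C3, namely C8-C3 and N4-C3? The same structure has a bond order of 1.36 for C8-C3 at the transition state and a bond order of 1.25 for N4-C3.

Next, which carbon gives up electrons as H8 crosses? Compare each atom with itself. C8 carries -0.04 e on C8 at the reactant end of the path and 0.07 e on C8 at the transition state. C3 carries -0.20 e on C3 at the reactant end of the path and -0.30 e on C3 at the transition state.

Now for the climb. Energies are given in free energy (harmonic, 1 atm) at ωB97M-V/def2-TZVP//B3LYP-D3(BJ)/def2-SVP in the gas phase, unless something else is named, and a barrier is counted from the minimum at the reactant end of the path. For this step the calculation gives a 26.9 kcal/mol barrier in free energy (harmonic, 1 atm) above the minimum at the reactant end of the path at ωB97M-V/def2-TZVP//B3LYP-D3(BJ)/def2-SVP in the gas phase.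

And where does the step end? It closes with a -27.3 kcal/mol reaction energy in free energy (harmonic, 1 atm) between the minima at the two ends of the path at ωB97M-V/def2-TZVP//B3LYP-D3(BJ)/def2-SVP in the gas phase.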